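We begin at the board with the bonds that form and the bonds that break, and the drawing goes up straight away: `NC(=O)[C:12](N)=[O:1].C[O:7][CH3:4]>>C[O:7][C:12](N)(C(N)=O)[O:1][CH3:4]`. We call this the first reaction. Two bonds form in it, O7-C12 and C4-O1, and one bond breaks, C4-O7.

Let us read it atom by atom. On the left stands `NC(=O)[C:12](N)=[O:1]`, two carbonyl carbons joined to each other, each carrying an amino group and a doubly bonded oxygen. C12 is one of those carbonyl carbons and O1 is its oxygen. Beside it stands `C[O:7][CH3:4]`, dimethyl ether, where O7 carries two methyl groups and C4 is the carbon of one of them. C4 starts on O7 and ends on O1, and its three hydrogens travel with it. O7 keeps its other methyl group, and O7-C12 is the new bond. C12-O1 drops to a single bond. On the right we have `C[O:7][C:12](N)(C(N)=O)[O:1][CH3:4]`. C12 now carries four single bonds: to O7, to O1, to its amino group and to the neighbouring amide carbon. What stands at the end that was absent at the start is a carbon bearing two methoxy groups, and the amide group next to it looks the same on both sides of the arrow. At the transition state the reacting atoms form a ring of four atoms.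

Now the next drawing goes up beside it: `[O:10]=[CH2:6].C[N:2]1[CH2:14][CH:9]1C>>C[N:2]([O:10][CH3:6])/[CH:14]=[CH:9]\C`. We call this the second reaction. Two bonds form, C6-H14 and N2-O10, and two bonds break, C14-H14 and N2-C9.

On the left stands `[O:10]=[CH2:6]`, formaldehyde, with O10 doubly bonded to C6. Beside it stands `C[N:2]1[CH2:14][CH:9]1C`, a three-membered ring of N2, C14 and C9. N2 carries a methyl group, C9 carries a methyl group, and C14 carries H14 and one further hydrogen. H14 starts on C14 and ends on C6, and C6 becomes the carbon of a methyl group on O10. N2-C9 breaks, so the ring opens. C14-C9 rises to a double bond, and C6-O10 drops to a single bond. On the right we have `C[N:2]([O:10][CH3:6])/[CH:14]=[CH:9]\C`. N2 carries its methyl group, O10 and C14. What stands at the end that was absent at the start is a methoxy group on nitrogen and a carbon-carbon double bond. At the transition state the reacting atoms form a ring of six atoms, and H14 is one of those six.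

We stand back and look at the two drawings side by side. In each, a carbon-oxygen double bond drops to a single bond, and the oxygen of that bond ends with a new neighbour: a methyl carbon in one drawing, a nitrogen in the other. Much else differs. One drawing has a three-membered ring on its left side, and the other has a chain of carbonyl groups there. One ends with a new carbon-carbon double bond, the other with a carbon bearing four single bonds. Nitrogen sits in amino groups in the first reaction and in the ring in the second.

Going down the two lists of bonds, we note that one or more of the bonds that form or break in the second reaction end at a hydrogen atom, in the first reaction none does; both start from two molecules and end as one; the two are paired because their electronic barriers lie within 5.0 kcal/mol, their heavy atoms within three, they share no molecule and are not of one class.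

Let us trace the hydrogens on the board with a coloured pen. In the first reaction they sit on the two amino groups and on the two methyl groups of the ether, and each one stays on its own atom from start to end. In the second reaction they sit on the carbon of formaldehyde, on the two methyl groups, on C14 and on C9, and H14 alone changes its carbon.

Each barrier is counted from the separated molecules; all stand at ωB97M-V/def2-TZVP on geometries from B3LYP-D3(BJ)/def2-SVP in the gas phase. Temperature 298.15 K; zero-point and thermal terms from a frequency calculation at B3LYP-D3(BJ)/def2-SVP.

The first reaction's barrier in kcal/mol: electronic energy 77.0; with zero-point energy 76.2; enthalpy 76.0; free energy (harmonic, 1 atm) 87.3; free energy (low modes after Grimme, 1 M) 85.7.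

The second reaction's barrier in kcal/mol: electronic energy 78.2; with zero-point energy 76.3; enthalpy 75.7; free energy (harmonic, 1 atm) 86.7; free energy (low modes after Grimme, 1 M) 84.9.

At 298.15 K a move of the standard state from 1 atm to 1 M takes 1.9 kcal/mol (RT ln 24.46) off both free-energy barriers: two molecules become one saddle point in each reaction. The low modes' treatment after Grimme moves the first reaction's barrier by about +0.4 and the second's by about +0.1 kcal/mol in the last step, apart from the standard state.

In electronic energy the second reaction's barrier is the higher by 1.2 kcal/mol; in free energy (low modes after Grimme, 1 M) the two lie within 1.0 kcal/mol of each other: the gap has closed to within that mark. Zero-point energy changes the first reaction's barrier less the second's by +1.1, the step to enthalpy by +0.4, the step to free energy by +0.3 and the last step by +0.2 kcal/mol: +2.0 kcal/mol in all, from -1.2 kcal/mol in electronic energy to +0.8 kcal/mol in free energy (low modes after Grimme, 1 M); a plus raises the first reaction's barrier against the second's. No other step moves the gap as far as zero-point energy does; that step leads in 57 of every 100 pairs of this kind (a hydrogen at the changing bonds in one reaction alone; both from two molecules to one) chosen as this one is, computed alike, in which one step leads at all. With zero-point energy the second reaction's barrier changes by -1.9 and the first reaction's by -0.8 kcal/mol: the lower step is the second reaction's.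

On the board, C14-H14 sits on the three-membered ring, at the ring carbon that carries no methyl group.

Counted off the drawings, the first reaction has ten bonds to hydrogen at its start and the second eleven. The first reaction has ten modes above 2,500 cm-1 in the two separate molecules and ten at the saddle point; the second has eleven and ten; in both the first count equals the number of bonds to hydrogen atoms; C14-H14, the one bond to hydrogen that breaks in the second reaction, stands beside one such mode that is missing at its saddle point; the first reaction has no bond to hydrogen that breaks and keeps every such mode. The first reaction's zero-point step has +0.9 from the modes above 2,500 cm-1 and -1.7 kcal/mol from all other modes together, the second's -4.4 and +2.5 kcal/mol: the part of the modes above 2,500 cm-1 is the lower in the second reaction. The zero-point step is the lower where a hydrogen is among the atoms whose bonds form or break, as in 67 of 100 pairs of this kind; here every pair of the kind is counted, whichever step leads, and only the two zero-point steps are compared. Stretches of bonds to hydrogen make up the modes above 2,500 cm-1; the second reaction's saddle point has one such stretch fewer than the two separate molecules, that of the bond to hydrogen that breaks, and that stretch's zero-point energy comes off the barrier; of the gap of 5.3 kcal/mol that the modes above 2,500 cm-1 put between the two zero-point steps, all other modes together close 4.2 kcal/mol again.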